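What has to be made and broken in this reaction: `COC[CH2:9][S:6][S@:7](C(C)(C)C)=[O:3]>>COC[CH:9]=[S:6].CC(C)(C)[S:7][OH:3]`?

Start with H9-O3, which forms, and with H9-C9 and S6-S7, which break. The step drawn here, read from left to right, is a syn elimination of a thiosulfinate over five centres, giving a thiocarbonyl compound and a sulfenic acid.

The reactant `COC[CH2:9][S:6][S@@:7](=[O:3])C(C)(C)C` has C9 as a methylene carbon that carries H9, a second hydrogen, S6 and a methoxymethyl group. S6 has two neighbours in the reactant, C9 and S7. S7 carries a tert-butyl group and a double bond to O3, and it is the one stereocentre drawn in the reactant. C9-S6 rises to a double bond in the thiocarbonyl compound `COC[CH:9]=[S:6]`, where S6 is a terminal atom and C9 bears one hydrogen. S7-O3 drops to a single bond in the sulfenic acid `CC(C)(C)[S:7][OH:3]`, where S7 has two neighbours, the tert-butyl carbon and the hydroxyl oxygen O3. No atom carries a drawn formal charge on either side of the arrow. At the saddle point the reacting atoms C9, H9, O3, S7 and S6 form a ring of five atoms.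

A solvent model enters by single points alone, on the geometries optimised in the gas phase; the barriers told here are electronic energies, all at B3LYP-D3(BJ)/def2-SVP; each barrier stands above the reactant at its lowest located minimum. This step's barrier stands at 18.4 kcal/mol in the gas phase and at 20.1 kcal/mol in a conductor-like polarizable continuum model of acetonitrile: the change of medium shifts the barrier by +1.7 kcal/mol. Across the 96 steps counted in this class, the same change of medium shifts the barrier by +0.9 kcal/mol in the median, and by +0.1 kcal/mol to +1.5 kcal/mol in eight of ten; this step is one of the counted; it lies above that span. For a further step that belongs to this class, the class's rule gives that step's barrier in the conductor-like model of acetonitrile as the one in the gas phase plus 0.9 kcal/mol; the margin that goes with the estimate is 0.8 kcal/mol, the span's greatest distance from the median; what the margin covers is the shift's spread among the counted steps, not a model's error; with 0.8 kcal/mol of margin on 0.9 kcal/mol, eight cases of ten share the sign of the shift, while its size runs from +0.1 kcal/mol to +1.5 kcal/mol: which way is settled, how far is not. On the present step 18.4 kcal/mol plus 0.9 kcal/mol comes out at 19.3 kcal/mol, and the calculation in the conductor-like model of acetonitrile has 20.1 kcal/mol; the gap, 0.8 kcal/mol, lies inside the margin; the barrier in the gas phase, left as it is, lies 1.7 kcal/mol from the value computed in the conductor-like model of acetonitrile; the margin goes by the span's longer side, so a step past the end that lies nearer the median may still be inside it. The def2-SVP basis is too small for the bonds of oxidised sulfur. On the same geometries the more reliable ωB97M-V/def2-TZVP gives this step a gas-phase barrier of 29.3 kcal/mol.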